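Take the step as drawn: `[CH:4]#[N+:9][NH-:1].C[C:6]#[C:8]c1ccc(F)cc1>>C[c:6]1[nH:1][n:9][cH:4][c:8]1-c1ccc(F)cc1`. In the three-atom partner, C4 bears one hydrogen and is triply bonded to N9, which carries the formal positive charge. N1, bonded to N9, bears one hydrogen and the formal negative charge. On the alkyne, C6 bears a methyl group and C8 bears a phenyl ring with fluorine in the para position. The bonds C4-C8 and N1-C6 must form, and a five-membered ring closes. As drawn, from left to right, this step is a 1,3-dipolar cycloaddition of a nitrile imine to an alkyne.

What can be expected before any energy is in hand? The forecaster reasoned that a reactive dipole with a small orbital gap to the alkyne should keep the barrier down. The forecaster thought that two things would push it back up. It reasoned that an internal alkyne would be harder to approach than a terminal one. It also reasoned that C4 would seek the methyl-bearing C6 and not C8, so the path as drawn should be the electronically less favoured one. For the overall change, the forecaster reasoned that a weak pi bond of the alkyne and a reactive dipole would give way to two new sigma bonds and an aromatic heterocycle, and it expected a strongly downhill step.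

How high, then, is the saddle point? Any answer needs a convention. Here energies are given in electronic energy at ωB97M-V/def2-TZVP//B3LYP-D3(BJ)/def2-SVP in the gas phase and a barrier is counted from the separated molecules, unless something else is named. The calculation gives a barrier that comes to 11.3 kcal/mol above the separated molecules, in electronic energy at ωB97M-V/def2-TZVP//B3LYP-D3(BJ)/def2-SVP in the gas phase. The blind forecast of 15.0 kcal/mol for the barrier in electronic energy above the separated molecules at ωB97M-V/def2-TZVP//B3LYP-D3(BJ)/def2-SVP in the gas phase was 3.7 kcal/mol too high.

But is a bare electronic energy the barrier to quote? The vibrations at rest are the next thing to ask about, and with them comes a barrier that comes to 12.4 kcal/mol above the separated molecules, in electronic energy with zero-point energy at ωB97M-V/def2-TZVP//B3LYP-D3(BJ)/def2-SVP in the gas phase. Thermal terms bring a barrier that comes to 11.8 kcal/mol above the separated molecules, in enthalpy at ωB97M-V/def2-TZVP//B3LYP-D3(BJ)/def2-SVP in the gas phase. Entropy is the next question, and the answer is a barrier that comes to 24.8 kcal/mol above the separated molecules, in free energy (harmonic, 1 atm) at ωB97M-V/def2-TZVP//B3LYP-D3(BJ)/def2-SVP in the gas phase. Soft vibrations deserve suspicion here. The treatment of low modes after Grimme gives each vibration an entropy between that of a harmonic oscillator and that of a free rotor, the closer to the rotor the softer the vibration, while zero-point energy and enthalpy stay harmonic. That treatment yields a barrier that comes to 24.7 kcal/mol above the separated molecules, in free energy (low modes after Grimme, 1 atm) at ωB97M-V/def2-TZVP//B3LYP-D3(BJ)/def2-SVP in the gas phase. The standard state is one more choice to check, and the harmonic count then stands at a barrier that comes to 22.9 kcal/mol above the separated molecules, in free energy (harmonic, 1 M) at ωB97M-V/def2-TZVP//B3LYP-D3(BJ)/def2-SVP in the gas phase. Its low-mode partner is a barrier that comes to 22.8 kcal/mol above the separated molecules, in free energy (low modes after Grimme, 1 M) at ωB97M-V/def2-TZVP//B3LYP-D3(BJ)/def2-SVP in the gas phase.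

Does the method alter the answer? On the geometries optimised at B3LYP-D3(BJ)/def2-SVP, the saddle point's and those of the minima on both sides, the barrier in electronic energy above the separated molecules in the gas phase comes to 8.7 kcal/mol at B3LYP-D3(BJ)/def2-SVP, 10.8 kcal/mol at B3LYP-D3(BJ)/def2-TZVP, 8.2 kcal/mol at PBE0-D3(BJ)/def2-SVP, 11.4 kcal/mol at ωB97X-D/def2-SVP and 11.3 kcal/mol at ωB97M-V/def2-TZVP. Each can be held against the geometry's own method. From B3LYP-D3(BJ)/def2-SVP to B3LYP-D3(BJ)/def2-TZVP//B3LYP-D3(BJ)/def2-SVP the barrier, counted from the separated molecules, rises by 2.1 kcal/mol; both barriers are in electronic energy in the gas phase. From B3LYP-D3(BJ)/def2-SVP to PBE0-D3(BJ)/def2-SVP//B3LYP-D3(BJ)/def2-SVP the barrier, counted from the separated molecules, moves by 0.5 kcal/mol: the two values count as about the same; both barriers are in electronic energy in the gas phase. From B3LYP-D3(BJ)/def2-SVP to ωB97X-D/def2-SVP//B3LYP-D3(BJ)/def2-SVP the barrier, counted from the separated molecules, rises by 2.7 kcal/mol; both barriers are in electronic energy in the gas phase.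

What of a surrounding continuum? The barrier, counted from the separated molecules, rises by 2.7 kcal/mol on the way from the gas phase into a conductor-like polarizable continuum model of acetonitrile, at B3LYP-D3(BJ)/def2-SVP, in electronic energy. The barrier, counted from the separated molecules, rises by 2.1 kcal/mol on the way from the gas phase into the SMD (solvation model based on density) continuum model of acetonitrile, at B3LYP-D3(BJ)/def2-SVP, in electronic energy. The barrier, counted from the separated molecules, rises by 1.5 kcal/mol on the way from the gas phase into a conductor-like polarizable continuum model of toluene, at B3LYP-D3(BJ)/def2-SVP, in electronic energy. The barrier, counted from the separated molecules, rises by 1.1 kcal/mol on the way from the gas phase into the SMD (solvation model based on density) continuum model of toluene, at B3LYP-D3(BJ)/def2-SVP, in electronic energy.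

Where does the step lead? The path closes with a -104.3 kcal/mol reaction energy between the minima at the two ends of the path, in electronic energy at ωB97M-V/def2-TZVP//B3LYP-D3(BJ)/def2-SVP in the gas phase. Its counterpart is a -100.3 kcal/mol reaction energy between the minima at the two ends of the path, in electronic energy at B3LYP-D3(BJ)/def2-SVP in the gas phase. The relaxed molecules show a -108.7 kcal/mol reaction energy between the separate, relaxed molecules of the two sides, in electronic energy at ωB97M-V/def2-TZVP//B3LYP-D3(BJ)/def2-SVP in the gas phase. The blind forecast of -82.0 kcal/mol for the reaction energy in electronic energy between the separate, relaxed molecules of the two sides at ωB97M-V/def2-TZVP//B3LYP-D3(BJ)/def2-SVP in the gas phase was 26.7 kcal/mol too high.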